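A: Start from the structure, `C=[C:6]=[C:8](C)/[N:1]=[N:2]/C`. C8 bears a methyl group and is bonded to N1. N2 bears the other methyl group. C6 is the middle carbon of the allene, with a terminal methylene group on its outer side.

B: And the two ends that meet?

A: N2 and C6. They are the ends of the chain N2, N1, C8, C6, so a ring closes, giving `C=[C:6]1[N:2](C)[N:1]=[C:8]1C`.

B: Go through the bonds as drawn.

A: N2-C6 forms. C8-C6 drops to a single bond. C8-N1 rises to a double bond. N1-N2 drops to a single bond. The methylene group stays doubly bonded to its carbon, now outside the ring.

B: The shape at the saddle point?

A: There the reacting atoms form a ring of four atoms.

B: Then the question is one of energy. How high is the barrier, and how much does the number move when the level changes?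

A: The convention comes before any number: the level is B3LYP-D3(BJ)/def2-SVP in the gas phase and the energies are given in electronic energy, unless something else is named; a barrier is counted from the minimum at the reactant end of the path. The saddle point and the minima on both sides were optimised there, and every other level is a single point on those geometries.

B: Shifts before barriers, please. What happens when the dispersion term is left out and the basis set is kept?

A: The calculation gives a plain answer: going from B3LYP-D3(BJ)/def2-SVP to B3LYP/def2-SVP//B3LYP-D3(BJ)/def2-SVP, in electronic energy in the gas phase, moves the barrier, counted from the minimum at the reactant end of the path, by 0.5 kcal/mol, which counts as about the same.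

B: And the next level?

A: For that one the calculation finds that going from B3LYP-D3(BJ)/def2-SVP to M06-2X/def2-TZVP//B3LYP-D3(BJ)/def2-SVP, in electronic energy in the gas phase, raises the barrier, counted from the minimum at the reactant end of the path, by 4.5 kcal/mol.

B: The third?

A: According to the calculation, going from B3LYP-D3(BJ)/def2-SVP to ωB97M-V/def2-TZVP//B3LYP-D3(BJ)/def2-SVP, in electronic energy in the gas phase, raises the barrier, counted from the minimum at the reactant end of the path, by 2.8 kcal/mol.

B: Now the barriers themselves, in that order of levels.

A: The calculation finds that the barrier in electronic energy above the minimum at the reactant end of the path in the gas phase, always with the saddle point and the minima on both sides as optimised at B3LYP-D3(BJ)/def2-SVP, comes to 24.8 kcal/mol at B3LYP-D3(BJ)/def2-SVP, 25.3 kcal/mol at B3LYP/def2-SVP, 29.3 kcal/mol at M06-2X/def2-TZVP and 27.6 kcal/mol at ωB97M-V/def2-TZVP.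

B: How does the product end of the path stand against the reactant end?

A: At the geometry's own level the calculation gives a -9.2 kcal/mol reaction energy in electronic energy between the minima at the two ends of the path at B3LYP-D3(BJ)/def2-SVP in the gas phase. Next it gives a -8.3 kcal/mol reaction energy in electronic energy between the minima at the two ends of the path at B3LYP/def2-SVP//B3LYP-D3(BJ)/def2-SVP in the gas phase. Then comes a -8.5 kcal/mol reaction energy in electronic energy between the minima at the two ends of the path at M06-2X/def2-TZVP//B3LYP-D3(BJ)/def2-SVP in the gas phase. The remaining single point gives a -10.0 kcal/mol reaction energy in electronic energy between the minima at the two ends of the path at ωB97M-V/def2-TZVP//B3LYP-D3(BJ)/def2-SVP in the gas phase.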